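Which bonds have to be made and broken in `C[N:4]1[C:3](=[O:1])[C:2](=O)[C:9](Cl)=[C:7]1c1cccc(F)c1>>C/[N:4]=[C:7](\c1cccc(F)c1)[C:9](Cl)=[C:2]=O.[C-:3]#[O+:1]`?

The two bonds that break are N4-C3 and C3-C2, and every bond on the product side joins atoms that are already bonded on the reactant side. As drawn, from left to right, this step is a loss of carbon monoxide from a pyrrole-2,3-dione to an imidoylketene.

The reactant side holds one molecule, `C[N:4]1[C:3](=[O:1])[C:2](=O)[C:9](Cl)=[C:7]1c1cccc(F)c1`, built on a five-membered ring. Starting from the nitrogen, the ring atoms run N4, C3, C2, C9, C7, and C7 is bonded back to N4. C3 and C2 are adjacent carbonyl carbons: C3 is double-bonded to O1, and C2 to an oxygen that carries no label. C9 and C7 share the carbon-carbon double bond of the ring. Outside the ring, N4 carries a methyl group, C9 a chlorine atom, and C7 a phenyl ring with fluorine meta to the point of attachment.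

The product side holds two molecules. One is `C/[N:4]=[C:7](/[C:9](Cl)=[C:2]=O)c1cccc(F)c1`, an open chain that runs from N4 through C7 and C9 to C2. N4-C7 rises to a double bond. C9-C7 drops to a single bond. C2-C9 rises to a double bond, and C2 now stands between two double bonds, one to C9 and one to oxygen. The other molecule is `[C-:3]#[O+:1]`, made of C3 and O1. The bond C3-O1, drawn double in the reactant, is drawn triple here, with a formal negative charge on C3 and a formal positive charge on O1.

The level is B3LYP-D3(BJ)/def2-SVP in the gas phase, for geometries and harmonic frequencies too; the class is one in which one molecule becomes two; a reaction energy here is the product side's energy less the reactant side's, taken between the separate, relaxed molecules of the two sides. This step's reaction energy: 46.4 kcal/mol in electronic energy, 41.6 kcal/mol with zero-point energy; the correction is -4.8 kcal/mol. Every vibration keeps some energy even at absolute zero, its zero-point energy; two molecules made from one have fewer vibrations together than the one had. Class aside, over 8,144 computed steps in which one molecule becomes two, none larger than 24 non-hydrogen atoms, the corrections centre on a median of -3.8 kcal/mol, with four in five between -5.0 kcal/mol and -2.4 kcal/mol; without a class to go by, the estimate is the electronic reaction energy less 3.8 kcal/mol, give or take 1.4 kcal/mol. Narrowed to this class (226 counted steps) the median correction is -4.8 kcal/mol and four in five fall between -5.1 kcal/mol and -4.6 kcal/mol; the step told here stands inside that range. Knowing the class sharpens the estimate: take 4.8 kcal/mol off the electronic reaction energy of a further step to reach the one with zero-point energy, margin 0.3 kcal/mol (how far that range reaches from its median); such a margin covers the correction alone and says nothing of how accurate either reaction energy is. On this step, by the count of molecules alone, 46.4 kcal/mol less 3.8 kcal/mol gives 42.6 kcal/mol, 1.0 kcal/mol from the computed 41.6 kcal/mol: inside the count's margin of 1.4 kcal/mol. With the class's median, 46.4 kcal/mol less 4.8 kcal/mol, the estimate for this step, 41.6 kcal/mol, meets the computed value to the tenth; the nearer estimate is the class's. With the geometries unchanged, a better level, ωB97M-V/def2-TZVP, gives this step an electronic reaction energy of +35.9 kcal/mol.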